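What exactly changes between the two sides of this step?

Begin with the groups on the reacting atoms, as drawn in `C[c:3]1[n:6][n:7][cH:1][n:10][n:11]1.CCO[C:8]#[CH:9]>>CCO[C:8]1=[CH:9][C@:3]2(C)[N:6]=[N:7][C@H:1]1[N:10]=[N:11]2`: C3 carries a methyl group and C1 a hydrogen, while C8 carries an ethoxy group through its oxygen and C9 a hydrogen. The step drawn here, read from left to right, is a Diels-Alder reaction of an azine with an alkyne.

The left side holds two molecules. The first, `C[c:3]1[n:6][n:7][cH:1][n:10][n:11]1`, is a six-membered ring of two carbons, C3 and C1, and four nitrogens, with N6 and N7 as one adjacent pair and N10 and N11 as the other. C3 and C1 stand opposite each other across this ring. The second, `[CH:9]#[C:8]OCC`, is ethoxyacetylene, with a triple bond between C8 and C9. The right side holds one molecule, `CCO[C:8]1=[CH:9][C@:3]2(C)[N:6]=[N:7][C@H:1]1[N:10]=[N:11]2`, a bicyclic compound with C3 and C1 as its bridgeheads and three bridges of two atoms each between them: C9 and C8, N6 and N7, N10 and N11. Two new bonds appear there: C3-C9 forms, and C1-C8 forms. The drawing marks no bond as broken outright. C9-C8 is drawn double on the right side. C3-N11, C3-N6, N10-C1 and N7-C1 each drop to a single bond. N11-N10 and N6-N7 each rise to a double bond.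

One set of geometries, optimised at B3LYP-D3(BJ)/def2-SVP, serves both levels; the energies are electronic, in the gas phase; a reaction energy is the difference between the separate, relaxed molecules of the two sides. The reaction energy of this step is -47.6 kcal/mol at B3LYP-D3(BJ)/def2-SVP, -42.9 kcal/mol at B3LYP-D3(BJ)/def2-TZVP, a shift of +4.7 kcal/mol. For this class (182 counted steps), the median shift is +5.2 kcal/mol and eight of ten fall between +4.1 kcal/mol and +6.1 kcal/mol; this step, one of those counted, lies inside that span. For a further step in this class, the reaction energy at B3LYP-D3(BJ)/def2-TZVP is estimated as the one at B3LYP-D3(BJ)/def2-SVP plus 5.2 kcal/mol, with a margin of 1.1 kcal/mol (how far that span reaches from its median); the margin tells how well the one level can stand in for the other in this class, not how accurate either is. For this step the rule yields -47.6 kcal/mol plus 5.2 kcal/mol, that is -42.4 kcal/mol; at B3LYP-D3(BJ)/def2-TZVP the calculation gives -42.9 kcal/mol; the difference, 0.5 kcal/mol, is inside the margin; the rule aside, 4.7 kcal/mol separates the value at B3LYP-D3(BJ)/def2-SVP from the value at B3LYP-D3(BJ)/def2-TZVP.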